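Which bonds change in this step, and how high is its barrier among the steps of its class?

The groups on and next to the reacting atoms can be read from the reaction as drawn: `C[N+:1](C)([C@H:9](c1cc(F)cc(F)c1)[CH:8]=[CH2:4])[O-:7]>>C[N:1](C)[O:7][CH2:4]/[CH:8]=[CH:9]/c1cc(F)cc(F)c1`. The step drawn here, read from left to right, is a [2,3]-Meisenheimer rearrangement of an allylic amine oxide.

The reactant is overall neutral and carries two formal charges. N1 has a formal plus charge and bears two methyl groups, C9 and O7, which has a formal minus charge. C9 is a stereocentre: it bears one hydrogen, a phenyl ring with both fluorine atoms meta to C9, and the vinyl group made up of C8 and C4. C8 is a methine carbon joined to C9 and, by a double bond, to C4, the methylene end of that vinyl group. O7 and C4 are unbonded in the reactant, and the chain O7, N1, C9, C8, C4 links them through three atoms.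

At the two ends of that chain, C4-O7 forms. Inside it, C9-N1 breaks, C4-C8 drops to a single bond and C8-C9 rises to a double bond, drawn trans. In the product, C4 is a methylene carbon bearing O7. C9 is now an alkene carbon bearing the aryl ring and one hydrogen, and it is no longer a stereocentre. N1 and O7 carry no formal charge.

On geometries from B3LYP-D3(BJ)/def2-SVP throughout: electronic energies in the gas phase, with barriers from the reactant at its lowest located minimum. +0.2 kcal/mol: by so much this step's barrier moves from M06-2X/def2-TZVP, 14.2 kcal/mol, to ωB97M-V/def2-TZVP, 14.4 kcal/mol. Its class, 33 steps computed alike, has a median of -1.5 kcal/mol for that change, with eight of ten from -1.9 kcal/mol to +0.2 kcal/mol: this step lies at the upper edge of that span. The class moves by -1.5 kcal/mol in the median, by less than its allowance; on a single step the median may help or not; what carries over to a next step computed alike is the barrier at M06-2X/def2-TZVP plus the class's median, with an allowance of 1.7 kcal/mol, as an estimate of the barrier at ωB97M-V/def2-TZVP: it held in eight of ten or more of these steps. For this step the sum of 14.2 kcal/mol and the median is 12.7 kcal/mol; the barrier at ωB97M-V/def2-TZVP is 14.4 kcal/mol, 1.7 kcal/mol away, within the allowance; without the median the distance is 0.2 kcal/mol; here the barrier at M06-2X/def2-TZVP taken as it is lies nearer than the sum. This step is itself among the 33 steps counted.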